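`Cl[B:2](Cl)[CH2:3]/[CH:8]=[CH:7]/c1cccnc1>>Cl[B:2](Cl)[C@H:7](c1cccnc1)[CH:8]=[CH2:3]`

`C[Si](C)(C)/[CH:7]=[CH:8]/[CH2:3][B:2](Cl)Cl>>C[Si](C)(C)[C@H:7]([CH:8]=[CH2:3])[B:2](Cl)Cl`

As drawn, from left to right, either reaction is a 1,3-borotropic shift of an allylboron compound.

The single change between the two structures is the group on C7. The 3-pyridyl member carries a six-membered pyridine ring there, attached through the ring carbon meta to the ring nitrogen; the trimethylsilyl member carries a silicon atom with three methyl groups, attached through that silicon. The rest of each reactant is the same: B2 bears two chlorine atoms and is bonded to the methylene carbon C3, C3 is bonded to C8, and C8 is joined to C7 by a double bond drawn trans, with one hydrogen on each of these two alkene carbons. In both reactions the B2-C7 bond forms and the B2-C3 bond breaks, so the boron atom passes with its two chlorine atoms from one end of the three-carbon chain to the other. As drawn, C3-C8 rises to a double bond and C8-C7 drops to a single bond. The changed group therefore stands on an atom that gains a bond, two bonds away from C3. Each product has a terminal vinyl group, C3 and C8, on C7. C7 is now a stereocentre that bears hydrogen, B2, C8 and the changed group.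

The two barriers have the same kind of zero: the reactant at its lowest located minimum; the geometries come from B3LYP-D3(BJ)/def2-SVP for both kinds of energy, the harmonic frequencies from the same level; at 1.0 kcal/mol or less a gap counts as too close to call; the level and the medium stay the same throughout: B3LYP-D3(BJ)/def2-SVP, in the gas phase; for the free energies every molecule counts as an ideal gas at 1 atm and 298.15 K.

In electronic energy the barrier is 26.1 kcal/mol for the 3-pyridyl member and 21.2 kcal/mol for the trimethylsilyl member: the trimethylsilyl member has the lower barrier, by 4.9 kcal/mol.

The barriers in free energy are 28.3 kcal/mol for the 3-pyridyl member and 23.8 kcal/mol for the trimethylsilyl member: the two lie 4.5 kcal/mol apart, and the trimethylsilyl member has the lower barrier.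

Between electronic energy and free energy the two barriers move by +2.2 kcal/mol (the 3-pyridyl member) and +2.6 kcal/mol (the trimethylsilyl member); with its sign, as the trimethylsilyl member's barrier less the 3-pyridyl member's, the gap reads -4.9 kcal/mol and then -4.5 kcal/mol: a move of 0.4 kcal/mol.

Among 90 counted pairs that 91 reactions of the class form, a single barrier moves by a median of 2.5 kcal/mol, the gap of a pair by a median of 0.6 kcal/mol, signs left aside; eight of ten gaps stay within 1.0 kcal/mol; where the gap is called in electronic energy, in 56 pairs, the order holds in free energy in 52, turns in none and is too close to call in 4; this pair is among those counted.

Should a further pair of this class come up, the estimate of the gap in free energy is the gap in electronic energy, to within 1.0 kcal/mol in eight cases of ten; the barriers themselves move at least twice as far: 2.5 kcal/mol in the median against 0.6 kcal/mol; none of these numbers says how accurate the harmonic treatment is.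

This pair's own move of the gap, 0.4 kcal/mol, lies within the 1.0 kcal/mol that covers eight cases of ten; the trimethylsilyl member has the lower barrier in electronic energy and in free energy alike: the order holds.

How often such an estimate holds was counted on some computed cases of the class; for further cases it may hold less often.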